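`Cl[C:8]([CH:9]=[C:1]=[O:10])=[O:2].FC(F)(F)[C:6]#[CH:7]>>FC(F)(F)[c:6]1[c:1](=[O:10])[cH:9][c:8](Cl)[o:2][cH:7]1`

`Cl[C:8]([CH:9]=[C:1]=[O:10])=[O:2].C[Si](C)(C)[C:6]#[CH:7]>>C[Si](C)(C)[c:6]1[c:1](=[O:10])[cH:9][c:8](Cl)[o:2][cH:7]1`

Taken from left to right as drawn, the one reaction is a [4+2] cycloaddition of an alpha-oxoketene with an alkyne to a 4H-pyran-4-one and so is the other.

The single change between the two reactions is the group on C6: the trifluoromethyl member carries a trifluoromethyl group there, the trimethylsilyl member a trimethylsilyl group. The left-hand side of each member holds two molecules. One is the same alpha-oxoketene in both, a chain in which O10 is double-bonded to C1, C1 is double-bonded to C9, C9 is singly bonded to C8, and C8 is double-bonded to O2 and bears chlorine. The other is an alkyne with the triple bond C7-C6, hydrogen on C7 and the changed group on C6. The right-hand side of each member is one molecule, a six-membered ring with one oxygen in it. Its ring atoms run C6, C1, C9, C8, O2, C7. Two new bonds form, O2-C7 and C1-C6, and no bond of the left-hand side is gone altogether. C8-C9 rises to a double bond, O2-C8 drops to a single bond, C9-C1 drops to a single bond and C7-C6 drops to a double bond. The changed group sits directly on an atom whose bonds change, on both sides: on the alkyne carbon C6 at the left, and on the ring carbon C6, bonded to C1 and C7, at the right.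

Lower means more negative or less positive, and a lower member is named only where the two differ by more than 1.0 kcal/mol; the four reaction energies are electronic energies, computed for the gas phase; reactants and products keep the structures optimised at B3LYP-D3(BJ)/def2-SVP, at whichever level their energy is computed; for both members the reaction energy is taken between the separate, relaxed molecules of the two sides, right-hand side less left-hand side. At B3LYP/def2-SVP the reaction energy of the trifluoromethyl member is -49.0 kcal/mol and that of the trimethylsilyl member -40.5 kcal/mol: the trifluoromethyl member is lower in reaction energy by 8.5 kcal/mol. At B3LYP-D3(BJ)/def2-SVP the trifluoromethyl member shows a reaction energy of -54.7 kcal/mol, the trimethylsilyl member one of -48.2 kcal/mol; the two differ by 6.5 kcal/mol, with the trifluoromethyl member the lower. Subtracting the trifluoromethyl member's reaction energy from the trimethylsilyl member's gives the energy of a formal exchange: the trimethylsilyl member's reaction forwards, the trifluoromethyl member's backwards. On going from B3LYP/def2-SVP to B3LYP-D3(BJ)/def2-SVP the reaction energy of the trifluoromethyl member shifts by -5.7 kcal/mol, the one of the trimethylsilyl member by -7.7 kcal/mol; the difference reads +8.5 kcal/mol at B3LYP/def2-SVP and +6.5 kcal/mol at B3LYP-D3(BJ)/def2-SVP and so changes by 2.0 kcal/mol. Within the class (333 counted pairs from 229 reactions), the median shift of a reaction energy is 6.0 kcal/mol in size, the median change of a difference 0.3 kcal/mol; eight in ten differences change by 0.9 kcal/mol or less; 228 pairs can be ranked at B3LYP/def2-SVP, and at B3LYP-D3(BJ)/def2-SVP the ranking is unchanged in 212, reversed in none and lost, as too close, in 16; this pair is part of that count. If the pair is a new one of this class, the difference at B3LYP/def2-SVP serves as the estimate at B3LYP-D3(BJ)/def2-SVP, to within 0.9 kcal/mol eight times out of ten; the lower member stays the lower in 212 of 228 pairs that can be ranked; one reaction energy alone shifts by 6.0 kcal/mol in the median, at least double the 0.3 kcal/mol of a difference; the accuracy of either level is not what these counts test. This pair: a change of 2.0 kcal/mol in the difference, outside the 0.9 kcal/mol that covers eight pairs in ten; the trifluoromethyl member stays the lower member, at B3LYP/def2-SVP and at B3LYP-D3(BJ)/def2-SVP.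

How often such an estimate holds was counted on some computed cases of the class; for further cases it may hold less often.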